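The bonds to be made and broken in `CC(=O)[C:9]#[N+:7][N-:2]C.N#C[C:6]#[CH:5]>>CC(=O)[c:9]1[n:7][n:2](C)[cH:5][c:6]1C#N` are named by the labels on its atoms: C9-C6 and N2-C5 are new, and neither partner has a bond that breaks outright. The step drawn here, read from left to right, is a 1,3-dipolar cycloaddition of a nitrile imine to an alkyne. The nitrile imine `C[N-:2][N+:7]#[C:9]C(C)=O` is an open chain of three reacting atoms, C9, N7 and N2. C9 is joined to N7 by a triple bond, and N7 is joined to N2 by a single bond. The formal charges are drawn as positive on N7 and negative on N2. The two ends of this chain each carry one group: C9 bears an acetyl group and N2 bears a methyl group. The alkyne `[CH:5]#[C:6]C#N` offers two reacting atoms, joined by a triple bond. C5 is its terminal carbon and bears one hydrogen, while C6 is the inner alkyne carbon and bears the cyano group. The labels pair the ends of the two molecules: C9, the acetyl-bearing carbon, is joined to C6, the cyano-bearing carbon, and N2, the methyl-bearing nitrogen, is joined to C5, the carbon with the hydrogen. C9-N7 and C6-C5 are both drawn as triple bonds on the left and give up bond order on the right. The atoms of the acetyl, methyl and cyano groups take no part in the bond changes. The product `CC(=O)[c:9]1[n:7][n:2](C)[cH:5][c:6]1C#N` holds a new five-membered ring of C9, N7, N2, C5 and C6, a pyrazole drawn without formal charges, with its three substituents on C9, N2 and C6 as they stood in the partners. Counted from the complex of the two partners: electronic energies, gas phase, geometries from B3LYP-D3(BJ)/def2-SVP throughout. The two molecules first bind to a complex that lies 6.4 kcal/mol below them at B3LYP-D3(BJ)/def2-SVP; from the separated molecules the saddle point stands at 1.4 kcal/mol: the barriers here count from the complex, where the climb starts. The depth of the complex is no sharp number here: in a double-zeta basis close partners borrow each other's basis functions, and that lowers both the complex and the transition state by a few kcal/mol against the separated molecules. 7.8 kcal/mol at B3LYP-D3(BJ)/def2-SVP, 9.9 kcal/mol at ωB97M-V/def2-TZVP: this step's barrier moves by +2.1 kcal/mol between the two. Among the 153 steps of its class computed alike the median move is +1.8 kcal/mol; between +0.7 kcal/mol and +2.9 kcal/mol lie eight of ten: this step lies inside that span. A next step of this class computed alike: its barrier at B3LYP-D3(BJ)/def2-SVP plus the class's median, give or take 1.1 kcal/mol, is what to expect at ωB97M-V/def2-TZVP: it held in eight of ten or more of these steps. For this step too the sum came within the allowance: 9.6 kcal/mol, 0.3 kcal/mol from its barrier at ωB97M-V/def2-TZVP; taken as it is, the barrier at B3LYP-D3(BJ)/def2-SVP misses that at ωB97M-V/def2-TZVP by 2.1 kcal/mol; this step is itself among the 153 steps counted.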